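`C[N:2]=[N+:3]=[N-:5].CCC(=O)/[CH:6]=[CH:8]\C>>CCC(=O)[C@H:6]1[N:2](C)[N:3]=[N:5][C@H:8]1C`

`C[N:2]=[N+:3]=[N-:5].C/[CH:8]=[CH:6]\[N+](=O)[O-]>>C[N:2]1[N:3]=[N:5][C@@H:8](C)[C@H:6]1[N+](=O)[O-]`

Taken from left to right as drawn, the one reaction is a 1,3-dipolar cycloaddition of an azide to an alkene and so is the other.

One group is swapped between the two drawings: the propanoyl member carries a propanoyl group on C6 of the alkene, and the nitro member carries a nitro group on that same carbon. Each reaction has two molecules on its left-hand side. One is methyl azide, with the methyl group on N2, N3 in the middle of the nitrogen chain and N5 at its free end. The other is an alkene with the double bond C6-C8, and C8 bears a methyl group. The right-hand side of each reaction is a single molecule, built on a five-membered ring of N2, N3, N5, C8 and C6. That ring has two bonds that the left-hand side lacks: N2-C6 forms and N5-C8 forms. C6-C8 drops to a single bond, and N2-N3 drops to a single bond. The formal charges on N3 and N5 are gone from the right-hand side. The changed group sits directly on an atom whose bonds change, on both sides of each reaction: on the left on the alkene carbon C6, on the right on the ring carbon C6, which is bonded to N2 there.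

One definition serves both members: right-hand side less left-hand side, taken between the separate, relaxed molecules of the two sides; the reaction energies compared are electronic ones, for the gas phase; the structures of reactants and products were optimised once, at B3LYP-D3(BJ)/def2-SVP, and both levels use them; two reaction energies within 1.0 kcal/mol of each other are too close to call; otherwise the more negative one is named as the lower.

At B3LYP-D3(BJ)/def2-SVP the propanoyl member shows a reaction energy of -25.6 kcal/mol, the nitro member one of -31.8 kcal/mol, so that the nitro member lies 6.2 kcal/mol lower.

At B3LYP-D3(BJ)/def2-TZVP the reaction energy of the propanoyl member is -19.7 kcal/mol and that of the nitro member -24.9 kcal/mol; the nitro member's reaction energy is the lower of the two, by 5.2 kcal/mol.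

Run the nitro member's reaction forwards and the propanoyl member's backwards, on paper: the energy of that exchange is the nitro member's reaction energy less the propanoyl member's.

The step from B3LYP-D3(BJ)/def2-SVP to B3LYP-D3(BJ)/def2-TZVP changes the reaction energy of the propanoyl member by +5.9 kcal/mol and that of the nitro member by +6.9 kcal/mol; that takes the difference from -6.2 kcal/mol to -5.2 kcal/mol: a change of 1.0 kcal/mol.

For 490 pairs from 505 reactions of the class, this change of level shifts a reaction energy by 6.8 kcal/mol and the difference within a pair by 0.4 kcal/mol, median sizes; in eight pairs out of ten the difference changes by at most 0.9 kcal/mol; a lower member can be named at B3LYP-D3(BJ)/def2-SVP in 350 pairs: at B3LYP-D3(BJ)/def2-TZVP the same member is lower in 299, the other in 1, and the call is too close in 50; this pair is part of that count.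

For one more pair from the class, the difference at B3LYP-D3(BJ)/def2-SVP serves as the estimate at B3LYP-D3(BJ)/def2-TZVP, to within 0.9 kcal/mol eight times out of ten; of the 350 ranked pairs the ranking survives in 299; one reaction energy alone shifts by 6.8 kcal/mol in the median, at least double the 0.4 kcal/mol of a difference; agreement between the two settings is counted; the accuracy of either level is a separate matter.

For this pair the rule is off by 1.0 kcal/mol, a miss outside the 0.9 kcal/mol that covers eight pairs in ten; the nitro member stays the lower member, at B3LYP-D3(BJ)/def2-SVP and at B3LYP-D3(BJ)/def2-TZVP.

How often such an estimate holds was counted on some computed cases of the class; for further cases it may hold less often.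

On the same geometries the more reliable ωB97M-V/def2-TZVP gives reaction energies of -30.3 kcal/mol for the propanoyl member and -35.6 kcal/mol for the nitro member.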